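`C[C:2](=[CH2:1])[N-:8][N+:5]#[C:3]c1cccc(F)c1>>C[C:2]1=[N:8][N:5]=[C:3](c2cccc(F)c2)[CH2:1]1`

`CCC[C:3]#[N+:5][N-:8][C:2](C)=[CH2:1]>>CCC[C:3]1=[N:5][N:8]=[C:2](C)[CH2:1]1`

The pair shown is made of two reactions of a single class: from left to right as drawn, a 1,5-electrocyclisation of an N-vinyl nitrile imine each time.

The single change between the two structures is the group on C3: the 3-fluorophenyl member has a benzene ring there, with fluorine meta to the carbon bonded to C3, and the propyl member has a straight chain of three carbons. Each left-hand side is an open chain: C1 double-bonded to C2, C2 single-bonded to N8, N8 bonded to N5, and N5 triple-bonded to C3. N8 carries a negative formal charge and N5 a positive one. Each right-hand side is a neutral five-membered ring. Its ring atoms, in order, are C1, C2, N8, N5 and C3.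

The one new bond is C3-C1, and it closes the ring. No bond is lost outright. C2-C1 drops to a single bond, N8-C2 rises to a double bond, and C3-N5, triple on the left, is double on the right. Both formal charges are gone on the right.

In both members the group is bonded directly to C3, an atom whose bonds change, on each side. On the left, C3 has the group and N5 as its neighbours; on the right, it has the group, N5 and C1.

Only the medium changes; the reaction energies stay electronic and at B3LYP-D3(BJ)/def2-SVP; one definition serves both members: right-hand side less left-hand side, taken between the reactant and the product, each at its lowest located minimum; reaction energies are ranked with their signs, the more negative being the lower, and not ranked at 1.0 kcal/mol or less apart; the four numbers rest on the structures optimised in the gas phase.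

The 3-fluorophenyl member's reaction energy in the gas phase amounts to -40.7 kcal/mol, the propyl member's to -38.9 kcal/mol; the two differ by 1.8 kcal/mol, with the 3-fluorophenyl member the lower.

In a conductor-like polarizable continuum model of toluene the reaction energy of the 3-fluorophenyl member is -43.1 kcal/mol and that of the propyl member -40.9 kcal/mol: the 3-fluorophenyl member is lower in reaction energy by 2.2 kcal/mol.

On paper, the propyl member's reaction forwards and the 3-fluorophenyl member's backwards add up to an exchange, whose energy is the propyl member's reaction energy less the 3-fluorophenyl member's.

Between the gas phase and the conductor-like model of toluene the shifts in reaction energy are -2.4 kcal/mol for the 3-fluorophenyl member, -2.0 kcal/mol for the propyl member; the difference between the two changes by 0.4 kcal/mol, from +1.8 kcal/mol to +2.2 kcal/mol.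

In this class, where 86 pairs of 59 reactions are counted, this change of medium shifts a reaction energy by 1.7 kcal/mol and the difference within a pair by 0.3 kcal/mol, median sizes; in eight pairs out of ten the difference changes by at most 0.5 kcal/mol; for the 54 pairs that can be ranked in the gas phase, the ranking in the conductor-like model of toluene is the same in 49, reversed in none and too close to call in 5; that count includes this pair.

For a pair of the class that was not counted, carry the difference in the gas phase over unchanged; eight times out of ten the difference in the conductor-like model of toluene lies within 0.5 kcal/mol of that; in 49 of the 54 ranked pairs the lower member stays the same; the 0.3 kcal/mol of a difference compares with 1.7 kcal/mol for a reaction energy on its own: at least double; agreement between the two settings is counted; the accuracy of the continuum model is a separate matter.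

In this pair the difference changes by 0.4 kcal/mol, within the rule's 0.5 kcal/mol; and the 3-fluorophenyl member keeps the lower reaction energy from the gas phase to the conductor-like model of toluene.

How often such an estimate holds was counted on some computed cases of the class; for further cases it may hold less often.

On the same geometries the more reliable ωB97M-V/def2-TZVP gives gas-phase reaction energies of -52.2 kcal/mol for the 3-fluorophenyl member and -49.5 kcal/mol for the propyl member.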